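`C[N:3](C)[CH:1](C)[N:6]=[C:7](N)N`

Which bonds have to be made and broken among N3, C1, N6 and C7 in `C[N:3](C)[CH:1](C)[N:6]=[C:7](N)N>>C[N:3](C)[C:7](N)(N)/[N:6]=[CH:1]/C`? This step is classed by the bonds that change in it: a carbon-nitrogen bond forms, a carbon-nitrogen bond breaks, a carbon-nitrogen single bond becomes a double bond and a carbon-nitrogen double bond becomes a single bond; the other members are steps that start from one molecule, taken from a public data set and computed anew, that share this pattern. For the class it counts which bonds change and which of them share an atom, nothing else in the molecule; no member has more than 10 non-hydrogen atoms.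

What is the starting molecule? In `C[CH:1]([N:6]=[C:7](N)N)[N:3](C)C`, C7 is the central carbon of a guanidine, with a double bond to N6 and two amino groups. Each amino group has two hydrogens. N6 has no hydrogen, and its single bond runs to C1.

What sits on C1? This carbon bears one hydrogen, one methyl group, N6 and N3, which makes two nitrogens on one carbon. N3 is the nitrogen of a dimethylamino group, and C1 is its only bonding partner beyond the two methyl groups.

Which changes does the step require? The dimethylamino group passes from C1 to C7: N3-C7 forms and C1-N3 breaks. C7-N6 drops to a single bond, and C1-N6 rises to a double bond.

What is new in the product? In `C/[CH:1]=[N:6]/[C:7](N)(N)[N:3](C)C`, C7 bears four nitrogens, and C1 is an imine carbon carrying its hydrogen and methyl group.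

How are the reacting atoms arranged at the saddle point? There, N3, C1, N6 and C7 form a ring of four atoms.

Gas phase, electronic energies, barriers from the minimum at the reactant end of the path; the geometries come from B3LYP-D3(BJ)/def2-SVP. This step's barrier reads 58.7 kcal/mol at B3LYP-D3(BJ)/def2-SVP and 58.3 kcal/mol at ωB97M-V/def2-TZVP, a move by -0.4 kcal/mol. Eight of ten of the 116 steps of its class computed alike show a move between -3.4 kcal/mol and +0.4 kcal/mol, with a median of -1.3 kcal/mol: this step lies inside that span. A median move of -1.3 kcal/mol is less than the scatter around it: the allowance counts for more than the median; take the barrier at B3LYP-D3(BJ)/def2-SVP of a next step computed alike and add the median of its class; the barrier at ωB97M-V/def2-TZVP should lie within 2.1 kcal/mol of that: eight of ten or more of the counted steps lay inside. If nothing is added, this step's barrier at B3LYP-D3(BJ)/def2-SVP is 0.4 kcal/mol off the one at ωB97M-V/def2-TZVP; adding the median gives 57.4 kcal/mol and leaves 0.9 kcal/mol: within the allowance; on this step the median added makes the miss larger, not smaller. The 116 steps counted include this step.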